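`CO[C:7](=[CH2:5])[O:2][CH2:1][C:6]#[C:9]C1CCCC1>>CO[C:7]([CH2:5][C:9](C1CCCC1)=[C:6]=[CH2:1])=[O:2]`

`CO[C:7](=[CH2:5])[O:2][CH2:1][C:6]#[C:9]c1cccc(Cl)c1>>CO[C:7]([CH2:5][C:9](c1cccc(Cl)c1)=[C:6]=[CH2:1])=[O:2]`

As drawn, from left to right, either reaction is a propargyl Claisen-type [3,3]-sigmatropic rearrangement to an allene.

The cyclopentyl member and the 3-chlorophenyl member share everything from the methoxy group to the alkyne. Each starting molecule has a terminal methylene, C5, double-bonded to C7. C7 carries a methoxy group and O2; O2 is bonded to the methylene carbon C1, and C1 is joined to the alkyne carbon C6, whose triple bond runs to C9. Read along the drawing, C5, C7, O2, C1, C6 and C9 make an open chain, and in the transition state these reacting atoms form a ring of six atoms. In both reactions one new carbon-carbon bond forms, C5-C9, between the two ends of that chain, and one bond breaks, O2-C1, in its middle. Around them the drawn bonds change: C5-C7 drops to a single bond, C7-O2 rises to a double bond, C6-C9 drops from triple to double, and C1-C6 rises to a double bond. The one group changed is the group on C9, an atom that gains a bond. In the cyclopentyl member that group is a saturated five-membered carbon ring, joined through one ring carbon. In the 3-chlorophenyl member it is a benzene ring with a chlorine on the ring carbon two positions along from the one joined to C9. Each product is a methyl ester whose carbonyl carbon C7 is tied through the methylene C5 to C9, and C9, C6 and C1 make up the allene, with the changed group on C9 and a methylene end at C1.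

Both kinds of energy rest on the geometries computed at B3LYP-D3(BJ)/def2-SVP, and the harmonic frequencies are computed there too; at 1.0 kcal/mol or less a gap counts as too close to call; the level and the medium stay the same throughout: B3LYP-D3(BJ)/def2-SVP, in the gas phase; either member's barrier starts from the reactant at its lowest located minimum; zero-point-corrected means that the zero-point energy of the harmonic vibrations is added to the electronic energy.

The cyclopentyl member comes to a barrier of 22.0 kcal/mol in electronic energy, the 3-chlorophenyl member to one of 20.6 kcal/mol; between the two lies a gap of 1.4 kcal/mol, the 3-chlorophenyl member being the lower.

The cyclopentyl member's barrier stands at 20.3 kcal/mol and the 3-chlorophenyl member's at 19.0 kcal/mol in the zero-point-corrected energy; the 3-chlorophenyl member's is the lower by 1.3 kcal/mol.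

The cyclopentyl member's barrier moves by -1.7 kcal/mol from electronic energy to the zero-point-corrected energy, the 3-chlorophenyl member's by -1.6 kcal/mol; the gap between the two, counted as the 3-chlorophenyl member's barrier less the cyclopentyl member's, changes from -1.4 kcal/mol to -1.3 kcal/mol, by 0.1 kcal/mol.

Over 100 counted pairs, made of 73 reactions of this class, a single barrier moves by a median of 2.0 kcal/mol, the gap of a pair by a median of 0.2 kcal/mol, signs left aside; eight of ten gaps stay within 0.4 kcal/mol; taken over the 77 pairs whose gap is called in electronic energy: the same order in the zero-point-corrected energy in 76, the other order in none, too close to call in 1; this pair is one of those counted.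

Turning to a further pair of the class, the gap in the zero-point-corrected energy is estimated as the gap in electronic energy, plus or minus 0.4 kcal/mol in eight cases of ten; against a gap's 0.2 kcal/mol, a barrier's own median move is 2.0 kcal/mol: twice as much or more; how true the harmonic treatment is lies outside these numbers.

Here the gap moves by 0.1 kcal/mol, which is within the allowance of 0.4 kcal/mol; the pair's order holds: the 3-chlorophenyl member has the lower barrier in electronic energy and in the zero-point-corrected energy.

How often such an estimate holds was counted on some computed cases of the class; for further cases it may hold less often.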